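Two halogens stand at the reacting atoms of this step, one on each partner: `O=c1o[cH:6][cH:2][cH:9][c:1]1Cl.Br[C:5]#[CH:7]>>O=C1O[C@H:6]2[CH:2]=[CH:9][C@:1]1(Cl)[CH:7]=[C:5]2Br`. In the pyrone `O=c1o[cH:6][cH:2][cH:9][c:1]1Cl`, C1 carries chlorine and is bonded to the carbon of the carbonyl group, and C6 carries one hydrogen and is bonded to the ring oxygen. In the alkyne `Br[C:5]#[CH:7]`, C5 carries bromine and C7 carries one hydrogen. The step drawn here, read from left to right, is a Diels-Alder reaction of a 2-pyrone with an alkyne.

The pyrone is a six-membered ring of five carbons and one oxygen, and its carbonyl carbon stands between the ring oxygen and the chlorine-bearing carbon. Written with localised bonds, the ring has double bonds between C2 and C6 and between C1 and C9, with the single bond C9-C2 between them. The alkyne brings the triple bond C7-C5. Two bonds form. C1-C7 joins the chlorine-bearing ring carbon to the hydrogen-bearing alkyne carbon, and C6-C5 joins the ring carbon next to the oxygen to the bromine-bearing alkyne carbon. No bond breaks as drawn. Inside the pyrone ring, C2-C6 drops to a single bond, C1-C9 drops to a single bond, and C9-C2 rises to a double bond. C7-C5 goes from a triple bond to a double bond.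

The product `O=C1O[C@H:6]2[CH:2]=[CH:9][C@:1]1(Cl)[CH:7]=[C:5]2Br` is a bridged bicyclic system, drawn with a defined configuration at C1 and at C6. These two atoms are its bridgeheads, and three two-atom bridges link them: the carbonyl carbon with the ring oxygen, C9 with C2, and C7 with C5. C1 now carries chlorine, the carbonyl carbon, C9 and C7. C6 carries its hydrogen, the ring oxygen, C2 and C5. Bromine stays on C5, which is now joined to C6, and the hydrogen stays on C7, which is now joined to C1. The carbonyl group and the ring oxygen remain in place, on the bridge between C1 and C6.

Energies are electronic, at B3LYP-D3(BJ)/def2-SVP in the gas phase, counted from the complex of the two partners; how far a bond has come means the share made of its change in Wiberg bond order between the path's two ends. 23.5 kcal/mol is the barrier, -34.6 kcal/mol the reaction energy. At the saddle point C1-C7 measures 2.31 Å (bond order 0.28) and C6-C5 measures 2.18 Å (bond order 0.34). 32%: so far, on the mean, the two forming bonds have come at the saddle point; over 375 steps of the class, computed alike, the median is 33%, and the middle eight tenths run from 31% to 34%: this step lies at the lower edge of that span, within a point of its end. Cut in two at their median reaction energy, -32.2 kcal/mol, these steps part so: the more downhill half has its saddle points at a median of 32%, the other half at 34%: in this class the bonds have come less far at the saddle points of the more downhill steps; this step is of the more downhill half. Three classes computed alike, in the order of their median reaction energies, each with that median and with the median of how far the bonds have come at its saddle points: 73 steps of the kind a 1,5-electrocyclisation of a C-vinyl nitrile ylide: -42.9 kcal/mol, 25%; this step's own class, 375 steps: -32.2 kcal/mol, 33%; 60 steps of the kind a loss of carbon dioxide from a 4-alkylidene beta-lactone to an allene: -3.3 kcal/mol, 61%. Within 2 points of the median of this step's class: there lie eight of ten or more of its steps, and so much a next step of the class has to allow for; less far the more downhill that next step is.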